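The same two molecules stand at the start of both paths: `O=[C:6]=[C:7](F)F`, with the carbonyl carbon C6 and the difluorinated carbon C7, and the alkyne `CC[C:5]#[C:4]CC(C)C`, whose triple bond joins C5, bearing the ethyl group, to C4, bearing the isobutyl group. The two ends of the alkyne can pair with C6 and C7 in two ways. On the lighter-group carbon to carbonyl carbon path, C6-C5 and C7-C4 form: `O=[C:6]=[C:7](F)F.CC[C:5]#[C:4]CC(C)C>>CC[C:5]1=[C:4](CC(C)C)[C:7](F)(F)[C:6]1=O`. On the heavier-group carbon to carbonyl carbon path, C6-C4 and C7-C5 form: `O=[C:6]=[C:7](F)F.CC[C:5]#[C:4]CC(C)C>>CC[C:5]1=[C:4](CC(C)C)[C:6](=O)[C:7]1(F)F`. Each product is a four-membered ring ketone with two fluorine atoms on one ring carbon. What differs is the group on the ring alkene carbon next to the carbonyl: ethyl in `CCC1=C(CC(C)C)C(F)(F)C1=O`, isobutyl in `CCC1=C(CC(C)C)C(=O)C1(F)F`.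

Several things are open. Where do the reacting atoms stand at each saddle point? What barrier does each path have? And what sets the two transition states apart?

Start with the distances. Take the path that joins C6 to C5 and C7 to C4. The optimised structure on this path has lengths of 2.77 Å for C7-C4 and 1.97 Å for C6-C5 at the transition state of the lighter-group carbon to carbonyl carbon path. The rival pairing, with C6 meeting C4 and C7 meeting C5, comes to lengths of 2.74 Å for C7-C5 and 1.94 Å for C6-C4 at the transition state of the heavier-group carbon to carbonyl carbon path.

How high are the two barriers? The setting, unless another is named: electronic energy, ωB97M-V/def2-TZVP//B3LYP-D3(BJ)/def2-SVP, the gas phase, with a barrier measured from the complex of the two partners. Set side by side, the barrier in electronic energy above the complex of the two partners at ωB97M-V/def2-TZVP//B3LYP-D3(BJ)/def2-SVP in the gas phase on the heavier-group carbon to carbonyl carbon path, 6.4 kcal/mol, and that on the lighter-group carbon to carbonyl carbon path, 5.8 kcal/mol, are about the same. Put as a single gap, the barrier in electronic energy above the complex of the two partners at ωB97M-V/def2-TZVP//B3LYP-D3(BJ)/def2-SVP in the gas phase of the lighter-group carbon to carbonyl carbon path and that of the heavier-group carbon to carbonyl carbon path lie 0.6 kcal/mol apart, which counts as about the same. On the question of a winner, the lighter-group carbon to carbonyl carbon path and the heavier-group carbon to carbonyl carbon path lie too close to name a winner.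

The transition states themselves remain to be compared, bond by bond. By bond order is meant the Wiberg bond order in the IAO basis, by charge the IAO charge, at B3LYP-D3(BJ)/def2-SVP. As drawn, C7-C6 drops to a single bond and C4-C5 to a double bond on both paths, and two new bonds form on each. Which of the two new bonds has come further at each saddle point? C6-C5 is further along than C7-C4 at the transition state of the lighter-group carbon to carbonyl carbon path. For the other pairing, at the transition state of the heavier-group carbon to carbonyl carbon path, C7-C5 is less advanced than C6-C4.

Where along the reaction coordinate do these saddle points stand? The transition state is early in both paths.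

What do the charges on the reacting carbons show? For the two carbons that start out bonded to each other in `O=[C:6]=[C:7](F)F`, the two paths are about the same in the charge on C7 and the charge on C6, all at the transition state. Next come the two alkyne carbons, which swap their roles between the paths. With C6 meeting C5, they carry a charge of -0.01 e on C5 at the transition state of the lighter-group carbon to carbonyl carbon path and a charge of 0.05 e on C4. With C6 meeting C4, they carry a charge of -0.01 e on C4 at the transition state of the heavier-group carbon to carbonyl carbon path and a charge of 0.05 e on C5.

What reaction energy goes with each of the two ring ketones at the far end of the fork? The reaction energy in electronic energy between the minima at the two ends of the path at ωB97M-V/def2-TZVP//B3LYP-D3(BJ)/def2-SVP in the gas phase on the heavier-group carbon to carbonyl carbon path, -67.9 kcal/mol, is higher than that on the lighter-group carbon to carbonyl carbon path, -71.3 kcal/mol.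

The barriers can be read a second time, from the method behind the geometries. The path that joins C6 to C5 has a 3.9 kcal/mol barrier in electronic energy above the complex of the two partners at B3LYP-D3(BJ)/def2-SVP in the gas phase on the lighter-group carbon to carbonyl carbon path. The path that joins C6 to C4 has a 5.0 kcal/mol barrier in electronic energy above the complex of the two partners at B3LYP-D3(BJ)/def2-SVP in the gas phase on the heavier-group carbon to carbonyl carbon path.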